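What can be read from the drawings alone? The first partner is ethanol, `CC[OH:4]`: O4 carries an ethyl group on one side and H4 on the other. The second partner is dinitrogen, `[N:2]#[N:1]`: N1 and N2 are joined by a triple bond, and neither carries any group. In the product, `CC[O:4]/[N:2]=[N:1]\[H]`, O4 is bonded to N2 and the former H4 sits on N1. So O4-N2 forms, N1-H4 forms, and O4-H4 breaks. The triple bond of the reactant is drawn as a double bond in the product. The reacting atoms O4, N2, N1 and H4 form a ring of four atoms at the transition state.

What would somebody say who had only these drawings? The forecaster reasoned that dinitrogen offers an alcohol oxygen nothing easy to attack. It reasoned that the hydroxyl hydrogen is not acidic enough to go over to a nitrogen of so low basicity. The forecaster argued that strong bonds are traded for weak ones, so the product should lie high and the barrier should be very high. The forecaster thought that the ethyl group is a spectator. From the costly product it inferred that the transition state would be late. The forecaster pictured two stages through one transition state, with bonding between oxygen and nitrogen expected at the start and the hydrogen shift expected afterwards. Of the two bonds to hydrogen, it expected O4-H4 to change before N1-H4.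

Each of these claims needs a number, and each number needs its conventions. For the energies, the level is B3LYP-D3(BJ)/def2-SVP in the gas phase and the energies are given in electronic energy, unless something else is named; a barrier is counted from the complex of the two partners. For the bonds, by bond order is meant the Wiberg bond order in the IAO basis.

Where do the four atoms stand at the reactant end of the path, and what has been paid there? In the calculation, at 1% of the stretch of the path in which the bonds change the electronic energy at B3LYP-D3(BJ)/def2-SVP in the gas phase is 27.7 kcal/mol above the complex of the two partners, with N1-H4 at 1.97 Å (bond order 0.03), O4-N2 at 2.01 Å (0.09), O4-H4 at 0.97 Å (0.84).

The next thing to know is the top of the profile. The path passes over an 85.2 kcal/mol barrier in electronic energy above the complex of the two partners at B3LYP-D3(BJ)/def2-SVP in the gas phase. A second level on the same geometry gives a 95.2 kcal/mol barrier in electronic energy above the complex of the two partners at ωB97M-V/def2-TZVP//B3LYP-D3(BJ)/def2-SVP in the gas phase. On the height, the blind forecast of 85.0 kcal/mol for the barrier in electronic energy above the complex of the two partners at B3LYP-D3(BJ)/def2-SVP in the gas phase came out 0.2 kcal/mol too low, which counts as a hit.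

Where on the path does this top lie? By the computed profile, the transition state lies at 40% of the stretch of the path in which the bonds change. As to its character, the blind forecast that the transition state would be late holds: judged by how far the bond changes have come, the transition state is late.

Which of the bonds is further along at that place? There, at the transition state, O4-H4 and N1-H4 are about equally far along, and at the transition state, O4-N2 is less advanced than N1-H4.

How is the sequence of the two bonds to hydrogen to be judged? The blind forecast that O4-H4 would change before N1-H4 along the path stays open: the calculation does not settle it.

Does the path show separate phases? Concerning its shape, the forecast that the path would run in two stages does not hold: along the path the bonds change in one stage.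

What remains to be looked at is the product end: the lengths of the two new bonds, the distance between O4 and H4, and the energy still stored. The optimised path shows that at 97% of the stretch of the path in which the bonds change the electronic energy at B3LYP-D3(BJ)/def2-SVP in the gas phase is 68.9 kcal/mol above the complex of the two partners, with N1-H4 at 1.04 Å (bond order 0.85), O4-N2 at 1.53 Å (0.90), O4-H4 at 2.04 Å (0.05).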